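The forecaster could see the two drawn structures, the list of bonds that change, the level and the medium; it could see no length, no bond order and no energy of the calculation. The reactant is `C[C:3]1([C:6](C)(C)[NH2:8])N=[C:9]1N` and the product is `C[C:3](N=[C:9](N)[NH2:8])=[C:6](C)C`. In the reactant C3 and C9 belong to a ring of three atoms, closed by a nitrogen that is doubly bonded to C9. C9 bears an amino group. C3 bears a methyl group and the carbon C6, which carries two methyl groups and the amino nitrogen N8. Between reactant and product C9-C3 breaks, C6-N8 breaks and C9-N8 forms. In the product C3 and C6 are drawn with a double bond, and C9 is bonded to three nitrogen atoms. The reacting atoms N8, C6, C3 and C9 form a ring of four atoms at the transition state.

The forecaster reasoned that the small ring with its double bond to nitrogen would store energy to be released on opening. Mistaking the effect of the amino group on C9, a π donor that in fact makes this carbon less electrophilic, it thought that the group would make C9 ready to accept the lone pair of N8 while the ring was still largely intact. Against this, the forecaster argued that a shift of nitrogen through a ring of four atoms should be costly. It reasoned that C6-N8 would be a strong single bond on a carbon without hydrogen. The forecaster assumed that the methyl groups on C6 and C3 would support the developing double bond and a partial positive character on C6. From these opposing influences the forecaster inferred a barrier of middling height for a rearrangement of this kind. The forecaster judged that the energy release and the engagement of N8 with C9 would pull the transition state toward the reactant side, but it reasoned that both breaking bonds would have to stretch considerably. The transition state was expected to be central for that reason, with both C6-N8 and C9-C3 clearly elongated.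

The geometry comes next. The saddle point of the calculation shows lengths of 1.52 Å for C9-C3 and 2.07 Å for C6-N8 and 1.57 Å for C9-N8 at the transition state. On the two bonds to N8: C6-N8 at the transition state, 2.07 Å, is longer than C9-N8, 1.57 Å. For the electronic side, by bond order is meant the Wiberg bond order in the IAO basis, by charge the IAO charge, at B3LYP-D3(BJ)/def2-SVP on the data set's geometries. The calculation gives a C9-C3 bond order of 0.75 at the transition state, a C6-N8 bond order of 0.41 and a C9-N8 bond order of 0.79. For the fourth changing bond it gives a C3-C6 bond order of 1.08. On how far each bond has changed: C9-C3 stands at 22% of its change in bond order, and C6-N8 stands at 59% of its change in bond order. For the new bond, C9-N8 stands at 69% of its change in bond order. On the ring bond against the others: C6-N8 is further along than C9-C3 at the transition state, and at the transition state, C9-C3 is less advanced than C9-N8. As an average, the three forming and breaking bonds have made 50% of their change in bond order on average at the transition state. The charges that the calculation gives are 0.33 e on C9, -0.48 e on N8 and 0.22 e on C6.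

The question of height needs a convention: the level is B3LYP-D3/TZVP in the gas phase and the energies are given in electronic energy, unless something else is named; a barrier is counted from the reactant as the data set optimised it on its own. The RGD1 data set gives the energies, at B3LYP-D3/TZVP; ours, on the set's geometries, are the bond orders and charges, at B3LYP-D3(BJ)/def2-SVP; the set assigned the saddle point to this reaction with a trained classifier, and it reports no path followed from it at a DFT level. The data set lists this step in the opposite direction: the side told here as the reactant is the one that it lists as the product, and the barrier told here is counted from the data set's own energies of the saddle point and of that side. The calculation gives a barrier in electronic energy at B3LYP-D3/TZVP in the gas phase (above the reactant as the data set optimised it on its own) that comes to 64.5 kcal/mol. Between the two sides it gives a reaction energy in electronic energy at B3LYP-D3/TZVP in the gas phase (between the molecules of the two sides, each as the data set optimised it on its own) that comes to -30.7 kcal/mol. For the way back it gives a reverse barrier of 95.3 kcal/mol in electronic energy at B3LYP-D3/TZVP in the gas phase (above the product as the data set optimised it on its own).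

The verdicts are taken item by item. On the position of the transition state: the blind forecast that the transition state would be central holds: this is a central transition state. On the bond from C6 to nitrogen: the blind forecast of 2.05 Å for C6-N8 at the transition state is 0.02 Å shorter than the calculated value and counts as a hit. On the ring bond: the forecast of 1.95 Å for C9-C3 is 0.43 Å longer than the calculated value. On the barrier: the blind forecast of 36.0 kcal/mol for the barrier in electronic energy at B3LYP-D3/TZVP in the gas phase (above the reactant as the data set optimised it on its own) lies 28.5 kcal/mol under the calculated value.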